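Student: When people quote the barrier of this step, which number do they mean, and how many numbers are there?

Tutor: Let us look at the drawn step before we touch any energy: `C1CC1[N+:8](=[CH2:1])[O-:2].O=C/[CH:6]=[CH:3]/C(F)(F)F>>O=C[C@@H:6]1[O:2][N:8](C2CC2)[CH2:1][C@H:3]1C(F)(F)F`. On the left, N8 carries a cyclopropyl group, the methylene end C1 and the oxygen O2, with a formal plus charge on N8 and a formal minus charge on O2. In the second molecule, the alkene carbon C6 carries the formyl group, and its partner C3 carries the trifluoromethyl group. On the right stands a five-membered ring made of O2, N8, C1, C3 and C6.

As drawn, from left to right, this step is a 1,3-dipolar cycloaddition of a nitrone to an alkene.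

Two bonds form, C1-C3 and O2-C6. Then C1-N8 drops to a single bond, and C3-C6 drops to a single bond.

The transition state is endo, with the formyl group s-cis to the reacting C3-C6 double bond. How high does it stand above the two molecules, and how does that number move from one kind of energy to the next?

We need a convention to begin with: energies are given in electronic energy at ωB97M-V/def2-TZVP//B3LYP-D3(BJ)/def2-SVP in the gas phase and a barrier is counted from the separated molecules, unless something else is named. The calculation gives a barrier of 6.4 kcal/mol at ωB97M-V/def2-TZVP//B3LYP-D3(BJ)/def2-SVP in the gas phase, in electronic energy, above the separated molecules.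

Now we walk along the kinds of energy. The next entry is a barrier of 7.9 kcal/mol at ωB97M-V/def2-TZVP//B3LYP-D3(BJ)/def2-SVP in the gas phase, in electronic energy with zero-point energy, above the separated molecules.

Enthalpy comes after that, with a barrier of 7.3 kcal/mol at ωB97M-V/def2-TZVP//B3LYP-D3(BJ)/def2-SVP in the gas phase, in enthalpy, above the separated molecules. Going from electronic energy to enthalpy at B3LYP-D3(BJ)/def2-SVP in the gas phase moves the barrier, counted from the separated molecules, by 0.9 kcal/mol: the two values count as about the same.

What happens at the free energy? Here the step has a barrier of 21.2 kcal/mol at ωB97M-V/def2-TZVP//B3LYP-D3(BJ)/def2-SVP in the gas phase, in free energy (harmonic, 1 atm), above the separated molecules. Going from electronic energy to free energy (harmonic, 1 atm) at B3LYP-D3(BJ)/def2-SVP in the gas phase raises the barrier, counted from the separated molecules, by 14.8 kcal/mol.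

The low modes can be handled another way, and that treatment brings a barrier of 21.9 kcal/mol at ωB97M-V/def2-TZVP//B3LYP-D3(BJ)/def2-SVP in the gas phase, in free energy (low modes after Grimme, 1 atm), above the separated molecules.

One choice remains. The standard state of a free energy for dissolved molecules is the reference concentration at which every species is counted.

On the molar scale, the harmonic treatment brings a barrier of 19.3 kcal/mol at ωB97M-V/def2-TZVP//B3LYP-D3(BJ)/def2-SVP in the gas phase, in free energy (harmonic, 1 M), above the separated molecules. The treatment after Grimme on that scale brings a barrier of 20.0 kcal/mol at ωB97M-V/def2-TZVP//B3LYP-D3(BJ)/def2-SVP in the gas phase, in free energy (low modes after Grimme, 1 M), above the separated molecules.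

So each of these is the barrier of one and the same saddle point, once its kind of energy is named. Where does the step lead?

The step has a reaction energy of -20.5 kcal/mol at B3LYP-D3(BJ)/def2-SVP in the gas phase, in electronic energy, between the minima at the two ends of the path.

The step shows a reaction energy of -28.2 kcal/mol at ωB97M-V/def2-TZVP//B3LYP-D3(BJ)/def2-SVP in the gas phase, in electronic energy, between the minima at the two ends of the path.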